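`N[C:7](O)=[O:6].C[C:3](C)=[CH2:4]`

Which bonds have to be made and broken among C3, C4, O6 and C7 in the step `N[C:7](O)=[O:6].C[C:3](C)=[CH2:4]>>C[C:3]1(C)[C:7](N)(O)[O:6][CH2:4]1`, and what barrier do two kinds of calculation give for it, set beside the other steps of its class? The class of this step gathers steps that start from two molecules, drawn from a public data set and recomputed alike, in each of which, as here, a carbon-carbon bond forms, a carbon-oxygen bond forms, a carbon-carbon double bond becomes a single bond and a carbon-oxygen double bond becomes a single bond. Of a structure only the changing bonds, and which of them have an atom in common, decide on membership; 10 non-hydrogen atoms is the largest member's size.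

Two bonds are made, C3-C7 and C4-O6. C3-C4 drops to a single bond, and C7-O6 drops to a single bond. No bond breaks as drawn. One reactant, `N[C:7](=[O:6])O`, is carbamic acid: its carbonyl carbon C7 carries an amino group and a hydroxyl group, and O6 is its carbonyl oxygen. The other reactant, `[CH2:4]=[C:3](C)C`, is isobutene: its alkene carbon C3 carries two methyl groups, and its alkene carbon C4 is a methylene end. At the saddle point, the reacting atoms C3, C4, O6 and C7 form a ring of four atoms.

The product `C[C:3]1(C)[CH2:4][O:6][C:7]1(N)O` is an oxetane, whose new ring of four atoms runs C3, C7, O6, C4. In it, C7 bears the amino group, the hydroxyl group, O6 and C3, while C3 bears the two methyl groups, C7 and C4, and the methylene carbon C4 is bonded to O6.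

On geometries from B3LYP-D3(BJ)/def2-SVP throughout: electronic energies in the gas phase, with barriers from the separated molecules. This step's barrier reads 69.8 kcal/mol at M06-2X/def2-TZVP and 68.6 kcal/mol at ωB97M-V/def2-TZVP, a move by -1.2 kcal/mol. Eight of ten of the 193 steps of its class computed alike show a move between -2.3 kcal/mol and -0.9 kcal/mol, with a median of -1.5 kcal/mol: this step lies inside that span. For a next step of this class computed alike, add the class's median to its barrier at M06-2X/def2-TZVP and allow 0.8 kcal/mol either way for the barrier at ωB97M-V/def2-TZVP: the sum lay that near in eight of ten or more of the steps counted. Taken as it is, this step's barrier at M06-2X/def2-TZVP misses the one at ωB97M-V/def2-TZVP by 1.2 kcal/mol; with the median added it reads 68.3 kcal/mol and misses by 0.3 kcal/mol: within the allowance. This step is itself among the 193 steps counted.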